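`Fc1c(F)c(F)c([C:1]2([N+:4](=[O:5])[O-:6])CC[CH2:9]2)c(F)c1F>>[O:5]=[N:4][OH:6].Fc1c(F)c(F)c([C:1]2=[CH:9]CC2)c(F)c1F`

`CC(C)(C)[C:1]1([N+:4](=[O:5])[O-:6])CC[CH2:9]1>>CC(C)(C)[C:1]1=[CH:9]CC1.[N:4](=[O:5])[OH:6]`

Each of the two reactions drawn here, read from left to right, is a five-centre loss of nitrous acid from a nitroalkane.

The single change between the two structures lies at C1: the pentafluorophenyl member carries a pentafluorophenyl group there, and the tert-butyl member a tert-butyl group. In the pentafluorophenyl member, that group is a benzene ring with five fluorine atoms, attached to C1 through its remaining ring carbon. In the tert-butyl member, it is a central carbon bearing three methyl groups, attached to C1 through that central carbon. The rest of the drawing is common to both members.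

Each reactant is a nitroalkane built on a four-membered carbon ring. C1 and C9 are neighbours in this ring, and the remaining ring atoms are methylene carbons. C1 carries no hydrogen: its four bonds go to C9, to a ring methylene carbon, to the nitro nitrogen N4 and to the varied group. N4 bears O5 and O6, with the formal positive charge drawn on N4 and the formal negative charge on O6. C9 is itself a methylene carbon, and H9 is one of its two hydrogens.

In the same step, H9-O6 forms, H9-C9 breaks, C1-N4 breaks, and C9-C1 rises to a double bond. The varied group thus stands on an atom that loses a bond, and its own link to C1 is drawn alike on both sides. The products are nitrous acid and a cyclobutene that bears the varied group on C1.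

All barriers here are electronic energies from one level, B3LYP-D3(BJ)/def2-SVP; the geometries come from the gas phase for both media; both members' barriers are counted from the reactant at its lowest located minimum; which barrier is the lower is said only for gaps over 1.0 kcal/mol.

In the gas phase, the pentafluorophenyl member has a barrier of 42.0 kcal/mol and the tert-butyl member one of 44.4 kcal/mol; the gap is 2.4 kcal/mol, and the lower barrier is the pentafluorophenyl member's.

The barriers in a conductor-like polarizable continuum model of acetonitrile are 41.6 kcal/mol for the pentafluorophenyl member and 44.2 kcal/mol for the tert-butyl member; the pentafluorophenyl member's is the lower by 2.6 kcal/mol.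

The change from the gas phase to the conductor-like model of acetonitrile moves the pentafluorophenyl member's barrier by -0.4 kcal/mol and the tert-butyl member's by -0.2 kcal/mol; the gap, the tert-butyl member's barrier less the pentafluorophenyl member's, goes from +2.4 kcal/mol to +2.6 kcal/mol: a move of 0.2 kcal/mol.

Over 88 counted pairs, made of 93 reactions of this class, a gap moves by 0.5 kcal/mol in the median where a barrier moves by 0.4 kcal/mol (sizes alone), and by 1.0 kcal/mol or less in eight pairs of ten; the order that is called in the gas phase, in 46 pairs, stands in the conductor-like model of acetonitrile in 40, is turned round in none and is too close to call in 6; this pair is among those counted.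

When a further pair of the class is taken up, the estimate of the gap in the conductor-like model of acetonitrile is the gap in the gas phase, to within 1.0 kcal/mol in eight cases of ten; the barriers themselves move no further in this class: 0.4 kcal/mol in the median against 0.5 kcal/mol; none of these numbers says how accurate the continuum model is.

For this pair the gap's move is 0.2 kcal/mol: within the 1.0 kcal/mol that covers eight cases of ten; the order of the two holds, with the pentafluorophenyl member the lower in the gas phase as in the conductor-like model of acetonitrile.

How often such an estimate holds was counted on some computed cases of the class; for further cases it may hold less often.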